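`C[C:9](=[O:4])[N:1](C)[SiH2:2]c1ccccc1F`

Si2-O4 has to form and Si2-N1 has to break, in `C[C:9](=[O:4])[N:1](C)[SiH2:2]c1ccccc1F>>C/[C:9]([O:4][SiH2:2]c1ccccc1F)=[N:1]\C`. Both bonds belong to the same silicon atom, which carries two hydrogens and a fluorophenyl ring. N1 and O4 are both bonded to C9, so the silicon moves between two neighbours of one carbon. In the product, N1-C9 rises to a double bond and C9-O4 drops to a single bond. As drawn, from left to right, this step is a 1,3-shift of a silyl group from nitrogen to oxygen.

A sceptic wants to know what the barrier of this step means before accepting a figure. How high is the saddle point? Above which starting point? Does the figure stay put when the method changes? Does a surrounding continuum move it? Where does the path end?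

One convention comes before any figure: what follows is electronic energy at ωB97M-V/def2-TZVP on geometries from B3LYP-D3(BJ)/def2-SVP in the gas phase, with each barrier counted from the reactant at its lowest located minimum, wherever nothing else is named. For this saddle point the calculation gives a 13.4 kcal/mol barrier above the reactant at its lowest located minimum, in electronic energy at ωB97M-V/def2-TZVP//B3LYP-D3(BJ)/def2-SVP in the gas phase.

Which other starting point is there? The path also has a minimum of its own at its reactant end. The same saddle point, taken from there, has a 12.0 kcal/mol barrier above the minimum at the reactant end of the path, in electronic energy at ωB97M-V/def2-TZVP//B3LYP-D3(BJ)/def2-SVP in the gas phase.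

Now the method. The geometries stay fixed and only the energy evaluation changes. On the geometries optimised at B3LYP-D3(BJ)/def2-SVP, the saddle point's and those of the minima on both sides, the barrier in electronic energy above the reactant at its lowest located minimum in the gas phase comes to 15.6 kcal/mol at B3LYP-D3(BJ)/def2-SVP, 13.9 kcal/mol at B3LYP/6-31G(d), 12.7 kcal/mol at PBE0-D3(BJ)/def2-TZVP, 15.5 kcal/mol at ωB97X-D/def2-SVP and 13.4 kcal/mol at ωB97M-V/def2-TZVP. How far does each change go from the level that produced the geometries? Three comparisons answer that. In electronic energy in the gas phase, the change from B3LYP-D3(BJ)/def2-SVP to B3LYP/6-31G(d)//B3LYP-D3(BJ)/def2-SVP lowers the barrier, counted from the reactant at its lowest located minimum, by 1.7 kcal/mol. Next, in electronic energy in the gas phase, the change from B3LYP-D3(BJ)/def2-SVP to PBE0-D3(BJ)/def2-TZVP//B3LYP-D3(BJ)/def2-SVP lowers the barrier, counted from the reactant at its lowest located minimum, by 2.9 kcal/mol. Then, in electronic energy in the gas phase, the change from B3LYP-D3(BJ)/def2-SVP to ωB97X-D/def2-SVP//B3LYP-D3(BJ)/def2-SVP moves the barrier, counted from the reactant at its lowest located minimum, by 0.1 kcal/mol: the two values count as about the same.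

What about the surroundings? Two solvents are treated, each with two continuum models. For the first solvent, going from the gas phase to a conductor-like polarizable continuum model of acetonitrile at B3LYP-D3(BJ)/def2-SVP, in electronic energy, lowers the barrier, counted from the reactant at its lowest located minimum, by 1.2 kcal/mol. In the second treatment of that solvent, going from the gas phase to the SMD (solvation model based on density) continuum model of acetonitrile at B3LYP-D3(BJ)/def2-SVP, in electronic energy, lowers the barrier, counted from the reactant at its lowest located minimum, by 1.6 kcal/mol. For the second solvent, going from the gas phase to a conductor-like polarizable continuum model of toluene at B3LYP-D3(BJ)/def2-SVP, in electronic energy, moves the barrier, counted from the reactant at its lowest located minimum, by 0.6 kcal/mol: the two values count as about the same. In the second treatment of that solvent, going from the gas phase to the SMD (solvation model based on density) continuum model of toluene at B3LYP-D3(BJ)/def2-SVP, in electronic energy, moves the barrier, counted from the reactant at its lowest located minimum, by 0.4 kcal/mol: the two values count as about the same.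

Where does the path lead, once O4 holds the silyl group? The step has a reaction energy that comes to 5.4 kcal/mol between the minima at the two ends of the path, in electronic energy at B3LYP-D3(BJ)/def2-SVP in the gas phase. The calculation finds a reaction energy that comes to 3.8 kcal/mol between the minima at the two ends of the path, in electronic energy at ωB97M-V/def2-TZVP//B3LYP-D3(BJ)/def2-SVP in the gas phase.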